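Look at the reactant with me, `[H]/N=C/[C:5](N)=[C:3](/[O:4]N)[NH2:7]`, and read what sits on the reacting atoms. C3 and C5 are joined by a double bond. C3 bears the amino nitrogen N7 and the oxygen O4, and O4 in turn bears an amino group of its own. C5 bears an amino group and the carbon of an imine. Now look at the product, `[H]/N=C/[C:5](N)([O:4]N)[C-:3]=[NH2+:7]`. Where is O4 now? It sits on C5, still with its amino group attached. So C5-O4 forms and C3-O4 breaks: the aminooxy group shifts from one carbon to its neighbour. What is left at C3? As drawn, C3 has a formal negative charge and N7 a formal positive one; C3-N7 rises to a double bond, and C3-C5 drops to a single bond.

What does the saddle point look like? C3, O4 and C5 form a three-membered ring there, while the changing bond C3-N7 lies outside that ring.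

How high is the barrier for such a shift, and how does the number depend on the level named with it? You need a convention before any energy, and here it is: unless something else is named, an energy here is an electronic energy at B3LYP-D3(BJ)/def2-SVP in the gas phase, and a barrier is counted from the minimum at the reactant end of the path. The saddle point and the minima on both sides were optimised at B3LYP-D3(BJ)/def2-SVP; the two remaining levels are single points on those structures.

Start with the geometry's own level, where the climb comes out as a barrier of 68.7 kcal/mol in electronic energy above the minimum at the reactant end of the path at B3LYP-D3(BJ)/def2-SVP in the gas phase. And where does the path end? The product minimum lies at a reaction energy of 43.5 kcal/mol in electronic energy between the minima at the two ends of the path at B3LYP-D3(BJ)/def2-SVP in the gas phase.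

Now take the next level by name. The single points yield a barrier of 77.5 kcal/mol in electronic energy above the minimum at the reactant end of the path at M06-2X/def2-TZVP//B3LYP-D3(BJ)/def2-SVP in the gas phase. How does that stand beside the starting value? Here, set against B3LYP-D3(BJ)/def2-SVP, M06-2X/def2-TZVP//B3LYP-D3(BJ)/def2-SVP raises the barrier, counted from the minimum at the reactant end of the path, by 8.8 kcal/mol, both in electronic energy in the gas phase. For the two ends of the path you get a reaction energy of 38.5 kcal/mol in electronic energy between the minima at the two ends of the path at M06-2X/def2-TZVP//B3LYP-D3(BJ)/def2-SVP in the gas phase.

One level remains. It returns a barrier of 73.2 kcal/mol in electronic energy above the minimum at the reactant end of the path at ωB97M-V/def2-TZVP//B3LYP-D3(BJ)/def2-SVP in the gas phase. The two ends of the path are separated by a reaction energy of 36.3 kcal/mol in electronic energy between the minima at the two ends of the path at ωB97M-V/def2-TZVP//B3LYP-D3(BJ)/def2-SVP in the gas phase. And the shift of the barrier? In the calculation, set against B3LYP-D3(BJ)/def2-SVP, ωB97M-V/def2-TZVP//B3LYP-D3(BJ)/def2-SVP raises the barrier, counted from the minimum at the reactant end of the path, by 4.4 kcal/mol, both in electronic energy in the gas phase.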